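In `COC(=O)[CH-:9][S@+:5](C)[CH2:6][C:2](C(F)(F)F)=[CH2:1]>>COC(=O)[C@H:9]([CH2:1][C:2](C(F)(F)F)=[CH2:6])[S:5]C` the bond to be made is C1-C9 and the bond to be broken is C6-S5. As drawn, from left to right, this step is a [2,3]-sigmatropic rearrangement of an allylic sulfonium or ammonium ylide.

The reactant is neutral overall but carries two formal charges on neighbouring atoms: S5 bears the positive charge and C9 the negative one. S5 has three carbon neighbours: C9, C6 and a methyl group. C9 bears one hydrogen and the methyl ester group, attached through its carbonyl carbon. As drawn, S5 is a stereocentre. C6 is a methylene carbon that links S5 to C2. C2 bears the trifluoromethyl group and is double-bonded to C1, a terminal methylene carbon. The reacting atoms form a chain that runs C9, S5, C6, C2, C1, and its two ends are the atoms that have to join.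

C1-C9 forms, linking the negatively charged carbon to the terminal methylene carbon. C6-S5 breaks, which takes C6 off the sulfur. C1-C2 drops to a single bond and C2-C6 rises to a double bond, which moves the double bond along the three-carbon unit. S5 and C9 remain bonded throughout.

The product, `[CH2:6]=[C:2]([CH2:1][C@H:9]([S:5]C)C(=O)OC)C(F)(F)F`, carries no formal charge. C9 is now a stereocentre as drawn and bears hydrogen, the ester group, S5 and C1. S5 is a thioether sulfur between C9 and the methyl group. C1 is a methylene carbon between C9 and C2, and C6 is now the terminal methylene carbon of the double bond.

Counted from the reactant at its lowest located minimum: electronic energies, gas phase, geometries from B3LYP-D3(BJ)/def2-SVP throughout. From B3LYP/def2-SVP to B3LYP-D3(BJ)/def2-SVP this step's barrier goes from 7.1 kcal/mol to 6.5 kcal/mol: by -0.6 kcal/mol. That move has a median of -0.6 kcal/mol in its class (31 steps computed alike) and runs from -1.5 kcal/mol to +0.1 kcal/mol in eight of ten: this step lies inside that span. Add the class's median to a barrier at B3LYP/def2-SVP: in eight of ten or more of these steps the sum lay within 0.9 kcal/mol of the barrier at B3LYP-D3(BJ)/def2-SVP; on a next step of the class allow for as much. On this step itself 7.1 kcal/mol with the median added gives 6.5 kcal/mol, 0.0 kcal/mol from the 6.5 kcal/mol at B3LYP-D3(BJ)/def2-SVP: within that allowance; with nothing added the two barriers lie 0.6 kcal/mol apart; this step is itself among the 31 steps counted.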